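The drawing of the reaction, `N#Cc1cccc(-[c:2]2[n:9][n:6][cH:10][n:7][n:4]2)c1.CO[C:8]#[CH:5]>>CO[C:8]1=[CH:5][C@H:10]2[N:6]=[N:9][C@:2]1(c1cccc(C#N)c1)[N:4]=[N:7]2`, shows what sits on the reacting atoms: C2 carries a benzene ring with a cyano group in the meta position, C10 carries a hydrogen, C8 carries a methoxy group and C5 carries a hydrogen. As drawn, from left to right, this step is a Diels-Alder reaction of an azine with an alkyne.

The azine, `N#Cc1cccc(-[c:2]2[n:9][n:6][cH:10][n:7][n:4]2)c1`, is an aryl tetrazine: a six-membered ring of two carbons and four nitrogens, running C2, N9, N6, C10, N7, N4. The alkyne, `[CH:5]#[C:8]OC`, is methoxyacetylene, with a triple bond between C8 and C5 and with C5 as its terminal carbon. C2 and C10 face each other across the ring. C2 has N9 and N4 as neighbours, and C10 has N6 and N7. The alkyne spans these two carbons, with its methoxy end on the aryl-bearing side.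

Two bonds form: C2-C8 and C10-C5. In the ring, C2-N4, C2-N9, N7-C10 and N6-C10 each drop to a single bond, while N4-N7 and N9-N6 each rise to a double bond. C8-C5 drops to a double bond. The product, `CO[C:8]1=[CH:5][C@H:10]2[N:6]=[N:9][C@:2]1(c1cccc(C#N)c1)[N:4]=[N:7]2`, is a bicycle with C2 and C10 as bridgeheads, linked by three two-atom bridges. C2 now bears the aryl group, C8, N9 and N4; C10 bears hydrogen, C5, N6 and N7.

Electronic energies in the gas phase, barriers from the separated molecules; both levels on geometries from B3LYP-D3(BJ)/def2-SVP. Between B3LYP/def2-SVP and B3LYP-D3(BJ)/def2-SVP this step's barrier moves by -10.2 kcal/mol: from 20.1 kcal/mol to 9.9 kcal/mol. The median move among 182 steps of its class computed alike is -9.1 kcal/mol; between -10.9 kcal/mol and -7.2 kcal/mol fall eight of ten moves: this step lies inside that span. For a next step of this class computed alike, add the class's median to its barrier at B3LYP/def2-SVP and allow 1.9 kcal/mol either way for the barrier at B3LYP-D3(BJ)/def2-SVP: of the steps counted, eight of ten or more bear that out. Left as it stands, this step's 20.1 kcal/mol at B3LYP/def2-SVP lies 10.2 kcal/mol from its barrier at B3LYP-D3(BJ)/def2-SVP; the sum with the median is 11.0 kcal/mol, 1.1 kcal/mol the distance left: within the allowance. This step is itself among the 182 steps counted.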